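How high is the barrier of the step `CN(C)[CH2:9]/[CH:5]=[CH:8]\[CH:7]=[CH:11]/[CH:2]=[CH2:10]>>CN(C)\[CH:9]=[CH:5]/[CH:8]=[CH:7]\[CH:11]=[CH:2]/[CH3:10]`, and what does each level of theory give for it?

H9-C10 forms and H9-C9 breaks: H9 leaves C9, the carbon that bears the dimethylamino group, and arrives on the methylene end C10. Along the chain, C9-C5 rises to a double bond, C8-C7 rises to a double bond and C11-C2 rises to a double bond, while C5-C8 drops to a single bond, C7-C11 drops to a single bond and C2-C10 drops to a single bond. As drawn, from left to right, this step is a [1,7]-sigmatropic hydrogen shift.

The saddle point and the minima on both sides were optimised at B3LYP-D3(BJ)/def2-SVP, and every other level here is a single point on those geometries. Two questions are open. How high does the saddle point stand above the reactant, and where does the product lie? And what does each further level give for these two numbers? The level is B3LYP-D3(BJ)/def2-SVP in the gas phase and the energies are given in electronic energy, unless something else is named; a barrier is counted from the reactant at its lowest located minimum.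

For the hydrogen shift the calculation gives a barrier of 17.3 kcal/mol in electronic energy above the reactant at its lowest located minimum at B3LYP-D3(BJ)/def2-SVP in the gas phase. Between the two sides stands a reaction energy in electronic energy between the separate, relaxed molecules of the two sides at B3LYP-D3(BJ)/def2-SVP in the gas phase that comes to -8.0 kcal/mol.

The first single point keeps the name of the method and changes the basis set. The step now carries a barrier of 20.0 kcal/mol in electronic energy above the reactant at its lowest located minimum at B3LYP-D3(BJ)/def2-TZVP//B3LYP-D3(BJ)/def2-SVP in the gas phase. For the two sides, the calculation has a reaction energy in electronic energy between the separate, relaxed molecules of the two sides at B3LYP-D3(BJ)/def2-TZVP//B3LYP-D3(BJ)/def2-SVP in the gas phase that comes to -7.6 kcal/mol. Going from B3LYP-D3(BJ)/def2-SVP to B3LYP-D3(BJ)/def2-TZVP//B3LYP-D3(BJ)/def2-SVP, in electronic energy in the gas phase, raises the barrier, counted from the reactant at its lowest located minimum, by 2.7 kcal/mol.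

Now the basis set stays and the method changes. This single point yields a barrier of 17.8 kcal/mol in electronic energy above the reactant at its lowest located minimum at PBE0-D3(BJ)/def2-TZVP//B3LYP-D3(BJ)/def2-SVP in the gas phase. The two sides are then separated by a reaction energy in electronic energy between the separate, relaxed molecules of the two sides at PBE0-D3(BJ)/def2-TZVP//B3LYP-D3(BJ)/def2-SVP in the gas phase that comes to -8.3 kcal/mol. As for the shift, going from B3LYP-D3(BJ)/def2-SVP to PBE0-D3(BJ)/def2-TZVP//B3LYP-D3(BJ)/def2-SVP, in electronic energy in the gas phase, moves the barrier, counted from the reactant at its lowest located minimum, by 0.4 kcal/mol, which counts as about the same.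

Another method comes next on that basis set. The saddle point stands at a barrier of 22.6 kcal/mol in electronic energy above the reactant at its lowest located minimum at M06-2X/def2-TZVP//B3LYP-D3(BJ)/def2-SVP in the gas phase. The computed balance of the step is a reaction energy in electronic energy between the separate, relaxed molecules of the two sides at M06-2X/def2-TZVP//B3LYP-D3(BJ)/def2-SVP in the gas phase that comes to -6.4 kcal/mol. Going from B3LYP-D3(BJ)/def2-SVP to M06-2X/def2-TZVP//B3LYP-D3(BJ)/def2-SVP, in electronic energy in the gas phase, raises the barrier, counted from the reactant at its lowest located minimum, by 5.2 kcal/mol.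

One method remains, with two basis sets, taken in turn. The first of these single points yields a barrier of 21.7 kcal/mol in electronic energy above the reactant at its lowest located minimum at ωB97X-D/6-311+G(d,p)//B3LYP-D3(BJ)/def2-SVP in the gas phase. Its balance of the two sides is a reaction energy in electronic energy between the separate, relaxed molecules of the two sides at ωB97X-D/6-311+G(d,p)//B3LYP-D3(BJ)/def2-SVP in the gas phase that comes to -5.9 kcal/mol. As for the shift, going from B3LYP-D3(BJ)/def2-SVP to ωB97X-D/6-311+G(d,p)//B3LYP-D3(BJ)/def2-SVP, in electronic energy in the gas phase, raises the barrier, counted from the reactant at its lowest located minimum, by 4.4 kcal/mol.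

The last single point has a barrier of 22.2 kcal/mol in electronic energy above the reactant at its lowest located minimum at ωB97X-D/def2-TZVP//B3LYP-D3(BJ)/def2-SVP in the gas phase. It closes with a reaction energy in electronic energy between the separate, relaxed molecules of the two sides at ωB97X-D/def2-TZVP//B3LYP-D3(BJ)/def2-SVP in the gas phase that comes to -6.7 kcal/mol. Going from B3LYP-D3(BJ)/def2-SVP to ωB97X-D/def2-TZVP//B3LYP-D3(BJ)/def2-SVP, in electronic energy in the gas phase, raises the barrier, counted from the reactant at its lowest located minimum, by 4.9 kcal/mol.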